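`CO[B:8](OC)[CH2:4]/[CH:2]=[CH:1]\C.FC[CH:6]=[O:5]`

Which bonds change when this boron compound meets this aldehyde, and what barrier does the step have? On boron, B8, in `CO[B:8](OC)[CH2:4]/[CH:2]=[CH:1]\C` sit two methoxy groups and the methylene carbon C4. C4 is joined to C2, and C2 is double-bonded to C1, which bears a methyl group and a hydrogen; the methyl group and C4 stand cis across that double bond as drawn. In `FC[CH:6]=[O:5]` the carbonyl carbon C6 bears a hydrogen and a fluoromethyl group and is double-bonded to O5. The fluorine stands on the carbon next to C6 and is no reacting atom. The reaction as drawn is `CO[B:8](OC)[CH2:4]/[CH:2]=[CH:1]\C.FC[CH:6]=[O:5]>>CO[B:8](OC)[O:5][C@@H:6](CF)[C@H:1](C)[CH:2]=[CH2:4]`. As drawn, from left to right, this step is an allylboration of an aldehyde.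

Two bonds form: C1-C6 joins the methyl-bearing alkene carbon to the carbonyl carbon, and B8-O5 joins boron to the carbonyl oxygen. C4-B8 breaks. C1-C2 drops to a single bond, C2-C4 rises to a double bond, and O5-C6 drops to a single bond. At the saddle point the six atoms C1, C2, C4, B8, O5 and C6 form a ring, a chair. New in the product `[CH2:4]=[CH:2][C@@H:1](C)[C@H:6](CF)[O:5][B:8](OC)OC` are these two bonds and a terminal double bond between C2 and C4. C1 now bears the methyl group, a hydrogen, the vinyl group and C6; C6 bears a hydrogen, the fluoromethyl group and O5. Both are stereocentres as drawn. Boron now carries three oxygens.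

Barriers from the complex of the two partners, in electronic energy, in the gas phase, on geometries optimised at B3LYP-D3(BJ)/def2-SVP. A complex of the two molecules lies 11.2 kcal/mol below them at B3LYP-D3(BJ)/def2-SVP, and the saddle point 1.9 kcal/mol below them: counted from the separated molecules the barrier would be negative, so the barriers here count from the complex. One caution: in a basis of this size each partner borrows the other's basis functions once the two are close, which lowers the complex and the transition state by a few kcal/mol against the separated molecules (basis-set superposition). The barrier of this step: 9.3 kcal/mol at B3LYP-D3(BJ)/def2-SVP; 12.5 kcal/mol at ωB97M-V/def2-TZVP; the move, +3.2 kcal/mol. Among the 112 steps of its class computed alike the median move is +3.5 kcal/mol; between +2.6 kcal/mol and +4.8 kcal/mol lie eight of ten: this step lies inside that span. Add the class's median to a barrier at B3LYP-D3(BJ)/def2-SVP: in eight of ten or more of these steps the sum lay within 1.3 kcal/mol of the barrier at ωB97M-V/def2-TZVP; on a next step of the class allow for as much. This step's own sum, 12.8 kcal/mol, misses its barrier at ωB97M-V/def2-TZVP by 0.3 kcal/mol: within the allowance; without the median added the miss is 3.2 kcal/mol; this step is one of the 112 steps counted.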